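The forecaster could see the structures and the bonds that change, and it could see no number from the calculation. It had no energy, no length and no charge to lean on.

The reaction as drawn is `CC[CH:3]=[C:6]=O.CC[CH:1]=[C:4]=O>>CC[C@H:3]1[C:6](=O)[C@H:1](CC)[C:4]1=O`. The step drawn here, read from left to right, is a [2+2] cycloaddition of two ketenes to a cyclobutane-1,3-dione. Partner A is `CCC=C=O`, which bears C3 and C6, and partner B is `CCC=C=O`, which bears C1 and C4.

What can be read off the drawing? Each partner is drawn with an ethyl group on the end carbon of its ketene unit. C3 and C1 are those end carbons, and C6 and C4 are the central carbons that carry the oxygen atoms. Two bonds form, C3-C4 and C6-C1. C3-C6 drops to a single bond, and C1-C4 drops to a single bond. The product is drawn with a four-membered ring that holds two carbonyl groups and two ethyl groups.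

What should the transition state look like? The forecaster reasoned that the nucleophilic terminal carbon of one partner would attack the electrophilic central carbon of the other. It thought that the two partners would play mirrored roles by symmetry. It reasoned that one new bond would be well advanced while the second would stay long. The forecaster expected C3-C4 to be the shorter of the two and C6-C1 the longer. The forecaster judged that the transition state would be central, since one bond would be far along and the other would have barely formed.

How high should the climb be? The forecaster reasoned that the ethyl groups on C3 and C1 should raise the barrier somewhat but not dramatically.

Where do the two new bonds stand at the saddle point? The optimised structure has a C3-C4 distance of 1.70 Å at the transition state. The forecast of 1.85 Å for C3-C4 came out 0.15 Å too long, which counts as a hit. The same structure has a C6-C1 distance of 2.69 Å. The forecast of 2.45 Å for C6-C1 came out 0.24 Å too short. For scale, the path ends with a C3-C4 distance of 1.54 Å at the product end of the path and a C6-C1 distance of 1.54 Å.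

How far has the bonding itself come? Charges are IAO charges and bond orders are Wiberg bond orders in the IAO basis, at B3LYP-D3(BJ)/def2-SVP. The two new bonds show C3-C4 with a bond order of 0.67 at the transition state and C6-C1 with a bond order of 0.14. The other two bonds in play show C3-C6 with a bond order of 1.23 and C1-C4 with a bond order of 1.47. C3-C4 stands at 71% of its change in bond order, and C6-C1 stands at 15% of its change in bond order. On average the two forming bonds stand at 43% of their change in bond order, and the calculation assigns a synchronicity of 0.35 at the transition state. The blind forecast that the transition state would be central holds: the transition state is central.

Where does the charge go? Partner A has given up 0.40 e of charge at the transition state, and partner B has taken up 0.40 e of charge at the transition state. On partner A, the calculation sets C3 with a charge of -0.36 e at the reactant end of the path beside C3 with a charge of -0.22 e at the transition state. On partner B, the central carbon shows C4 with a charge of 0.42 e at the reactant end of the path beside C4 with a charge of 0.29 e at the transition state.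

Do the orbitals pick out one direction of flow? Both partners are drawn as the same molecule. The gap from the HOMO of partner A to the LUMO of partner B at B3LYP-D3(BJ)/def2-SVP, 5.3 eV, and the gap from the HOMO of partner B to the LUMO of partner A at B3LYP-D3(BJ)/def2-SVP, 5.3 eV, are about the same.

What does it cost to bring the two molecules into shape? The level is ωB97M-V/def2-TZVP//B3LYP-D3(BJ)/def2-SVP in the gas phase and the energies are given in electronic energy, unless something else is named; a barrier is counted from the complex of the two partners. Partner A needs 10.9 kcal/mol of electronic energy to distort partner A into its transition-state shape at B3LYP-D3(BJ)/def2-SVP in the gas phase. Partner B needs 29.2 kcal/mol of electronic energy to distort partner B into its transition-state shape at B3LYP-D3(BJ)/def2-SVP in the gas phase. Against these stands an electronic interaction energy of -26.1 kcal/mol between the two distorted partners at the transition state at B3LYP-D3(BJ)/def2-SVP in the gas phase.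

What lies at the end of the path? The ring closure delivers a -26.8 kcal/mol reaction energy in electronic energy between the minima at the two ends of the path at ωB97M-V/def2-TZVP//B3LYP-D3(BJ)/def2-SVP in the gas phase.

How high is the climb? Two figures belong to this step. One is a barrier of 13.9 kcal/mol in electronic energy above the separated molecules at B3LYP-D3(BJ)/def2-SVP in the gas phase. The other is a barrier of 20.6 kcal/mol in electronic energy above the complex of the two partners at ωB97M-V/def2-TZVP//B3LYP-D3(BJ)/def2-SVP in the gas phase. The blind forecast of 26.0 kcal/mol for the barrier in electronic energy above the complex of the two partners at ωB97M-V/def2-TZVP//B3LYP-D3(BJ)/def2-SVP in the gas phase came out 5.4 kcal/mol too high.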